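`O=[C:6]=[C:9](F)F.CC(C)(C1CC1)[C:7]#[CH:4]`

Let us begin with what the structures put next to the reacting atoms. In the ketene, C6 carries the oxygen and C9 carries two fluorines. In the alkyne, C4 carries a hydrogen, and C7 carries a quaternary carbon with two methyl groups and a cyclopropyl ring. On the board we write `O=[C:6]=[C:9](F)F.CC(C)(C1CC1)[C:7]#[CH:4]>>CC(C)(C1CC1)[C:7]1=[CH:4][C:6](=O)[C:9]1(F)F`. The step drawn here, read from left to right, is a [2+2] cycloaddition of a ketene with an alkyne to a cyclobutenone. C9-C7 forms and C6-C4 forms, C9-C6 drops to a single bond, and C4-C7 drops from a triple to a double bond. The product we have drawn holds a four-membered ring.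

Now, what do we mean when we say the barrier of this step? Which kind of energy do we quote, and from which starting point do we count? We need a convention: unless the sentence names something else, read every energy as electronic energy at ωB97M-V/def2-TZVP on geometries from B3LYP-D3(BJ)/def2-SVP in the gas phase and every barrier as measured from the separated molecules. For this saddle point the calculation finds a barrier of 5.5 kcal/mol at ωB97M-V/def2-TZVP//B3LYP-D3(BJ)/def2-SVP in the gas phase, in electronic energy, above the separated molecules.

Let us walk through the kinds of energy, keeping the same saddle point. The zero-point term brings a barrier of 6.0 kcal/mol at ωB97M-V/def2-TZVP//B3LYP-D3(BJ)/def2-SVP in the gas phase, in electronic energy with zero-point energy, above the separated molecules. Enthalpy comes next, with a barrier of 5.7 kcal/mol at ωB97M-V/def2-TZVP//B3LYP-D3(BJ)/def2-SVP in the gas phase, in enthalpy, above the separated molecules. Free energy then brings a barrier of 17.7 kcal/mol at ωB97M-V/def2-TZVP//B3LYP-D3(BJ)/def2-SVP in the gas phase, in free energy (harmonic, 1 atm), above the separated molecules.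

The treatment of low modes after Grimme gives each vibration an entropy between that of a harmonic oscillator and that of a free rotor, closer to the rotor the softer the vibration, while zero-point energy and enthalpy stay harmonic. With that treatment we reach a barrier of 18.9 kcal/mol at ωB97M-V/def2-TZVP//B3LYP-D3(BJ)/def2-SVP in the gas phase, in free energy (low modes after Grimme, 1 atm), above the separated molecules. We then change the standard state and write a barrier of 17.0 kcal/mol at ωB97M-V/def2-TZVP//B3LYP-D3(BJ)/def2-SVP in the gas phase, in free energy (low modes after Grimme, 1 M), above the separated molecules beside a barrier of 15.8 kcal/mol at ωB97M-V/def2-TZVP//B3LYP-D3(BJ)/def2-SVP in the gas phase, in free energy (harmonic, 1 M), above the separated molecules.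

Up to now every count has begun at the separated molecules. What happens when it begins at the complex of the two partners? From that zero we read a barrier of 8.9 kcal/mol at ωB97M-V/def2-TZVP//B3LYP-D3(BJ)/def2-SVP in the gas phase, in electronic energy, above the complex of the two partners. Enthalpy gives a barrier of 7.8 kcal/mol at ωB97M-V/def2-TZVP//B3LYP-D3(BJ)/def2-SVP in the gas phase, in enthalpy, above the complex of the two partners. Free energy comes to a barrier of 11.8 kcal/mol at ωB97M-V/def2-TZVP//B3LYP-D3(BJ)/def2-SVP in the gas phase, in free energy (harmonic, 1 atm), above the complex of the two partners, and the treated low modes give a barrier of 10.5 kcal/mol at ωB97M-V/def2-TZVP//B3LYP-D3(BJ)/def2-SVP in the gas phase, in free energy (low modes after Grimme, 1 M), above the complex of the two partners.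

How far apart do the two zeros lie? Counted from the complex of the two partners the barrier in electronic energy at B3LYP-D3(BJ)/def2-SVP in the gas phase is 5.4 kcal/mol higher than counted from the separated molecules. The depth of the complex is no sharp number here: in a double-zeta basis close partners borrow each other's basis functions, and that lowers both the complex and the transition state by a few kcal/mol against the separated molecules.

Where does the step lead? The step delivers a -68.0 kcal/mol reaction energy at ωB97M-V/def2-TZVP//B3LYP-D3(BJ)/def2-SVP in the gas phase, in electronic energy, between the minima at the two ends of the path. The same ends carry a -67.4 kcal/mol reaction energy at B3LYP-D3(BJ)/def2-SVP in the gas phase, in electronic energy, between the minima at the two ends of the path.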